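In `C=C/[CH:8]=[CH:5]\[CH:1]=[CH:3]/[CH2:4]c1cc(F)cc(F)c1>>C=C[CH2:8]/[CH:5]=[CH:1]\[CH:3]=[CH:4]\c1cc(F)cc(F)c1`, the saturated carbon C4 carries H4 and a difluorophenyl ring, and C8, at the far end of the chain, carries a vinyl group. The chain of the reactant holds three double bonds in conjugation, counting that vinyl group. In the product, C8 is saturated and carries the former H4 beside the vinyl group, while the ring stands on a conjugated diene.

The step drawn here, read from left to right, is a [1,5]-sigmatropic hydrogen shift.

H4-C4 breaks, H4-C8 forms, C4-C3 rises to a double bond, C1-C5 rises to a double bond, C3-C1 drops to a single bond and C5-C8 drops to a single bond.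

The forecaster reasoned that the ring on C4 would weaken the breaking bond by benzylic delocalization and lower the barrier. It argued that the vinyl group on C8 would stabilise the reactant as a conjugated triene and partly cancel that help. The barrier was therefore expected to lie somewhat below that of an unsubstituted shift. For the overall energy, the forecaster judged that conjugation of the diene with the aryl ring would outweigh the loss of the third double bond of the triene. It expected the step to be modestly downhill.

Energies are given in electronic energy at ωB97M-V/def2-TZVP//B3LYP-D3(BJ)/def2-SVP in the gas phase, unless something else is named, and a barrier is counted from the reactant at its lowest located minimum. The calculation finds a barrier in electronic energy above the reactant at its lowest located minimum at ωB97M-V/def2-TZVP//B3LYP-D3(BJ)/def2-SVP in the gas phase that comes to 39.0 kcal/mol. The blind forecast of 32.0 kcal/mol for the barrier in electronic energy above the reactant at its lowest located minimum at ωB97M-V/def2-TZVP//B3LYP-D3(BJ)/def2-SVP in the gas phase was 7.0 kcal/mol too low.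

The count can also begin where the path itself begins, and this zero yields a barrier in electronic energy above the minimum at the reactant end of the path at ωB97M-V/def2-TZVP//B3LYP-D3(BJ)/def2-SVP in the gas phase that comes to 33.8 kcal/mol.

The level of theory is the next thing to vary, with the structures left as they are. Keeping the structures of the saddle point and of the minima on both sides as B3LYP-D3(BJ)/def2-SVP gave them, the barrier in electronic energy above the reactant at its lowest located minimum in the gas phase is 35.9 kcal/mol at B3LYP-D3(BJ)/def2-SVP, 39.8 kcal/mol at B3LYP/6-31G(d), 37.0 kcal/mol at B3LYP-D3(BJ)/6-31G(d), 38.7 kcal/mol at M06-2X/6-311+G(d,p) and 39.0 kcal/mol at ωB97M-V/def2-TZVP. Taking the alternatives in turn, set against B3LYP-D3(BJ)/def2-SVP, B3LYP/6-31G(d)//B3LYP-D3(BJ)/def2-SVP raises the barrier, counted from the reactant at its lowest located minimum, by 3.9 kcal/mol, both in electronic energy in the gas phase. Next, set against B3LYP-D3(BJ)/def2-SVP, B3LYP-D3(BJ)/6-31G(d)//B3LYP-D3(BJ)/def2-SVP raises the barrier, counted from the reactant at its lowest located minimum, by 1.1 kcal/mol, both in electronic energy in the gas phase. Finally, set against B3LYP-D3(BJ)/def2-SVP, M06-2X/6-311+G(d,p)//B3LYP-D3(BJ)/def2-SVP raises the barrier, counted from the reactant at its lowest located minimum, by 2.8 kcal/mol, both in electronic energy in the gas phase.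

The step ends on the product side. The path shows a -2.9 kcal/mol reaction energy in electronic energy between the minima at the two ends of the path at ωB97M-V/def2-TZVP//B3LYP-D3(BJ)/def2-SVP in the gas phase. The same path shows a -3.4 kcal/mol reaction energy in electronic energy between the minima at the two ends of the path at B3LYP-D3(BJ)/def2-SVP in the gas phase. The step also has a 0.7 kcal/mol reaction energy in electronic energy between the separate, relaxed molecules of the two sides at ωB97M-V/def2-TZVP//B3LYP-D3(BJ)/def2-SVP in the gas phase. For the balance of the step, the blind forecast of -3.0 kcal/mol for the reaction energy in electronic energy between the separate, relaxed molecules of the two sides at ωB97M-V/def2-TZVP//B3LYP-D3(BJ)/def2-SVP in the gas phase was 3.7 kcal/mol too low.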